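Which bonds do we have to make and break in `FC(F)(F)[C:1]1=[C:7](c2ccccc2)[CH2:8][C:9](=[O:2])[CH2:4]1>>[O+:2]#[C-:9].FC(F)(F)[C:1]([C:7](c1ccccc1)=[CH2:8])=[CH2:4]`? C8-C9 and C4-C9 break, and the drawing marks no new bond between atoms that start out unbonded. What we make is bond order on bonds already there: C8-C7 rises to a double bond, C1-C4 rises to a double bond and C9-O2 rises to a triple bond, while C7-C1 drops to a single bond. Let us read the left side slowly. It is a ring of five atoms: C1, C7, C8, C9 and C4. C9 carries O2, and C8 and C4 are the two methylene groups on either side of it. C1 carries the trifluoromethyl group and C7 the phenyl group. On the right side, C9 has left with O2, and C8 and C4 are the methylene ends of the diene.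

The step drawn here, read from left to right, is a cheletropic loss of carbon monoxide from a cyclic ketone to a diene.

We find the saddle point and the minima on both sides by optimisation at B3LYP-D3(BJ)/def2-SVP, in the gas phase, and every other level we discuss today is a single point on those geometries. So two questions go on the board. How high is this saddle point above the ketone? And how far does that number differ from level to level?

Unless something else is named, an energy here is an electronic energy at B3LYP-D3(BJ)/def2-SVP in the gas phase, and a barrier is counted from the reactant at its lowest located minimum. The calculation gives a 55.6 kcal/mol barrier in electronic energy above the reactant at its lowest located minimum at B3LYP-D3(BJ)/def2-SVP in the gas phase. Between the two sides stands a reaction energy in electronic energy between the separate, relaxed molecules of the two sides at B3LYP-D3(BJ)/def2-SVP in the gas phase that comes to 32.4 kcal/mol.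

Now we change the basis set alone. This single point carries a 54.0 kcal/mol barrier in electronic energy above the reactant at its lowest located minimum at B3LYP-D3(BJ)/6-31G(d)//B3LYP-D3(BJ)/def2-SVP in the gas phase. For the two sides we write down a reaction energy in electronic energy between the separate, relaxed molecules of the two sides at B3LYP-D3(BJ)/6-31G(d)//B3LYP-D3(BJ)/def2-SVP in the gas phase that comes to 31.9 kcal/mol. Going from B3LYP-D3(BJ)/def2-SVP to B3LYP-D3(BJ)/6-31G(d)//B3LYP-D3(BJ)/def2-SVP, in electronic energy in the gas phase, lowers the barrier, counted from the reactant at its lowest located minimum, by 1.6 kcal/mol.

Next we change the functional and the basis set in one move. Here the saddle point sits at a 56.7 kcal/mol barrier in electronic energy above the reactant at its lowest located minimum at ωB97M-V/def2-TZVP//B3LYP-D3(BJ)/def2-SVP in the gas phase. Beside it on the board goes a reaction energy in electronic energy between the separate, relaxed molecules of the two sides at ωB97M-V/def2-TZVP//B3LYP-D3(BJ)/def2-SVP in the gas phase that comes to 25.9 kcal/mol. Going from B3LYP-D3(BJ)/def2-SVP to ωB97M-V/def2-TZVP//B3LYP-D3(BJ)/def2-SVP, in electronic energy in the gas phase, raises the barrier, counted from the reactant at its lowest located minimum, by 1.1 kcal/mol.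

One level remains on our list. For this saddle point it yields a 60.2 kcal/mol barrier in electronic energy above the reactant at its lowest located minimum at ωB97X-D/6-311+G(d,p)//B3LYP-D3(BJ)/def2-SVP in the gas phase. The two sides come out with a reaction energy in electronic energy between the separate, relaxed molecules of the two sides at ωB97X-D/6-311+G(d,p)//B3LYP-D3(BJ)/def2-SVP in the gas phase that comes to 30.5 kcal/mol. Going from B3LYP-D3(BJ)/def2-SVP to ωB97X-D/6-311+G(d,p)//B3LYP-D3(BJ)/def2-SVP, in electronic energy in the gas phase, raises the barrier, counted from the reactant at its lowest located minimum, by 4.6 kcal/mol.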